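Two bonds change in `O=[N+]([O-])c1cc[c:6]([N+:9]#[C-:5])cc1>>O=[N+]([O-])c1cc[c:6]([C:5]#[N:9])cc1`: C6-C5 forms, C6-N9 breaks. As drawn, from left to right, this step is a rearrangement of an isocyanide to a nitrile. The reactant `[C-:5]#[N+:9][c:6]1ccc([N+](=O)[O-])cc1` is built on a six-membered carbon ring that carries two substituents, a nitro group and an isocyano group, at opposite positions; the four remaining ring carbons each bear hydrogen. The isocyano group is attached to the ring at C6, and the atom bonded to C6 is N9. Besides N9, C6 has two ring carbons as neighbours, and each of these bears hydrogen. The ring carbon that holds the nitro group lies directly across the ring from C6. N9 is joined to C5 by a triple bond, and C5 is the terminal atom of the group, with N9 as its one neighbour. As drawn, N9 carries a formal positive charge and C5 a formal negative charge. The nitro group has its own pair of formal charges, positive on its nitrogen and negative on one of its oxygens, so the molecule as a whole is neutral. Both changing bonds share C6. The triple bond between C5 and N9 stands on both sides of the arrow, and the nitro group and the rest of the ring are drawn the same on both sides. New in the product `[N:9]#[C:5][c:6]1ccc([N+](=O)[O-])cc1` is the attachment to the ring through carbon: C6 now bears C5 of a cyano group, N9 is the terminal atom, and these two atoms carry no formal charge.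

Geometries from B3LYP-D3(BJ)/def2-SVP; on them electronic energies in the gas phase, barriers from the reactant at its lowest located minimum. 42.6 kcal/mol at B3LYP-D3(BJ)/def2-SVP, 39.9 kcal/mol at B3LYP-D3(BJ)/def2-TZVP: this step's barrier moves by -2.7 kcal/mol between the two. Among the 192 steps of its class computed alike the median move is -2.8 kcal/mol; between -3.4 kcal/mol and -2.5 kcal/mol lie eight of ten: this step lies inside that span. What to allow for on a next step of this class computed alike: 0.6 kcal/mol around the barrier at B3LYP-D3(BJ)/def2-SVP with the class's median added, as in eight of ten or more of these steps. Tried on this step: 39.8 kcal/mol expected, 39.9 kcal/mol found at B3LYP-D3(BJ)/def2-TZVP: off by 0.1 kcal/mol, inside the allowance.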